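Start with what you can read off the drawing: `CO[C:5](=[S:8])[O:6][c:3]1ccc(-c2cccc(F)c2)cc1>>CO[C:5]([S:8][c:3]1ccc(-c2cccc(F)c2)cc1)=[O:6]`. Which groups sit on the reacting atoms? C5 carries a methoxy group, a double bond to sulfur S8 and a single bond to oxygen O6. O6 is the bridge from C5 to C3, and C3 is a carbon of a benzene ring. And what lies beyond C3? The two ring carbons next to C3 bear hydrogen. Across the ring from C3, in the para position, stands a second benzene ring, and this one holds a fluorine atom meta to the link between the two rings.

The step drawn here, read from left to right, is a 1,3 shift of an aryl group from oxygen to sulfur in O-aryl thiono compounds.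

Which bonds have to change? Follow the chain of labelled atoms and you read C3, O6, C5, S8, with S8 at its end bonded to C5 alone. Sulfur S8 has to reach C3, so the new bond C3-S8 forms, and C3-O6 breaks. Now look at C5: O6-C5 rises to a double bond and C5-S8 drops to a single bond. What is new in the product, `CO[C:5](=[O:6])[S:8][c:3]1ccc(-c2cccc(F)c2)cc1`? C3 now bears S8 in place of O6, and C5 bears O6 as a carbonyl oxygen, with S8 as its single-bonded neighbour.

Geometries from B3LYP-D3(BJ)/def2-SVP; on them electronic energies in the gas phase, barriers from the reactant at its lowest located minimum. This step's barrier is 43.6 kcal/mol at B3LYP-D3(BJ)/def2-SVP and 41.3 kcal/mol at B3LYP-D3(BJ)/def2-TZVP: it moves by -2.3 kcal/mol. In its class the 253 steps computed alike have a median move of -2.3 kcal/mol; eight of ten are found in the span from -2.5 kcal/mol to -1.9 kcal/mol: this step lies inside that span. Take what B3LYP-D3(BJ)/def2-SVP gives for the barrier of a next step computed alike, add the class's median, and the result estimates the B3LYP-D3(BJ)/def2-TZVP barrier within an allowance of 0.4 kcal/mol: no fewer than eight of ten counted steps lay within the allowance. If nothing is added, this step's barrier at B3LYP-D3(BJ)/def2-SVP is 2.3 kcal/mol off the one at B3LYP-D3(BJ)/def2-TZVP; adding the median gives 41.3 kcal/mol and leaves 0.0 kcal/mol: within the allowance. This step belongs to the 253 steps counted.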